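What changes between the atoms in this step, and how far does its barrier depend on the kind of calculation behind it?

Look at what sits on the reacting atoms in `Cl[C:1]#[N+:4][O-:8].C[C@H](Br)[CH:3]=[O:2]>>C[C@H](Br)[C@H:3]1[O:8][N:4]=[C:1](Cl)[O:2]1`. On the left stands the nitrile oxide `[O-:8][N+:4]#[C:1]Cl`. Its C1 bears a chlorine atom and a triple bond to N4. N4 carries the formal positive charge, and O8, attached to N4, carries the formal negative charge. The partner `C[C@H](Br)[CH:3]=[O:2]` is an aldehyde: C3 holds one hydrogen and a double bond to O2. Beside C3 stands a carbon that bears a bromine atom, a methyl group and a hydrogen, and it is a stereocentre as drawn. This carbon lies outside the reacting atoms and keeps all three of these groups in the product.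

The step drawn here, read from left to right, is a 1,3-dipolar cycloaddition of a nitrile oxide to a carbonyl group.

Two bonds form, and each joins one end of the nitrile oxide to one end of the carbonyl group. C1-O2 forms between the chlorine-bearing carbon and the carbonyl oxygen. O8-C3 forms between the negatively charged oxygen and the carbonyl carbon. O2-C3 drops to a single bond. C1-N4 goes from a triple bond to a double bond. Both formal charges are gone from the drawing. The product `C[C@H](Br)[C@H:3]1[O:8][N:4]=[C:1](Cl)[O:2]1` has a new five-membered ring that runs C3, O8, N4, C1, O2 and back to C3. C1 now bears the chlorine, O2 and the double bond to N4. C3 bears its hydrogen, O2, O8 and the bromine-bearing carbon, and it is a new stereocentre as drawn.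

Counted from the separated molecules: electronic energies, gas phase, geometries from B3LYP-D3(BJ)/def2-SVP throughout.

-3.4 kcal/mol: by so much this step's barrier moves from M06-2X/def2-TZVP, 11.0 kcal/mol, to ωB97M-V/def2-TZVP, 7.6 kcal/mol.

Eight of ten of the 47 steps of its class computed alike show a move between -3.7 kcal/mol and -2.6 kcal/mol, with a median of -3.3 kcal/mol: this step lies inside that span.

The barrier at M06-2X/def2-TZVP with the class's median added came within 0.7 kcal/mol of the barrier at ωB97M-V/def2-TZVP in eight of ten or more of these steps: allow for as much on a next step of the class.

On this step itself 11.0 kcal/mol with the median added gives 7.7 kcal/mol, 0.1 kcal/mol from the 7.6 kcal/mol at ωB97M-V/def2-TZVP: within that allowance; without the median added the miss is 3.4 kcal/mol; this step is itself among the 47 steps counted.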